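We have one pair of starting structures on the board and two ways to join them. Here is the ketene `CC[C:1](CC)=[C:4]=O`, with two ethyl groups on C1 and with C4 as its carbonyl carbon, and here is the alkyne `CO[C:3]#[CH:6]`, with the methoxy group on C3 and a hydrogen on C6. Each alkyne carbon has to find a partner on the ketene, and there are two ways to pair them. On the substituted carbon to carbonyl carbon path, C3 goes to C4: `CC[C:1](CC)=[C:4]=O.CO[C:3]#[CH:6]>>CC[C:1]1(CC)[C:4](=O)[C:3](OC)=[CH:6]1`. C4-C3 and C1-C6 form, and the ring closes to `CC[C:1]1(CC)[CH:6]=[C:3](OC)[C:4]1=O`. On the unsubstituted carbon to carbonyl carbon path, C6 goes to C4: `CC[C:1](CC)=[C:4]=O.CO[C:3]#[CH:6]>>CC[C:1]1(CC)[C:4](=O)[CH:6]=[C:3]1OC`. Here C4-C6 and C1-C3 form, and the ring closes to `CCC1(CC)C(=O)C=C1OC`.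

Both products are four-membered rings. In each, C1-C4 drops to a single bond, and C3-C6 is drawn triple on the left and double on the right. The difference lies in the methoxy group: its ring carbon is bonded to C4 in the one product and to C1 in the other.

A word on our terms: by bond order is meant the Wiberg bond order in the IAO basis, by charge the IAO charge, at B3LYP-D3(BJ)/def2-SVP. That leaves us three questions. How far has each new bond come at each transition state? How high is each barrier? And what sets the two transition states apart?

We walk the substituted carbon to carbonyl carbon path to its transition state. For the bond at the carbonyl carbon, C4-C3 has covered 55% of the way to its product bond order at the transition state of the substituted carbon to carbonyl carbon path. For the other new bond, C1-C6 has covered 16% of the way to its product bond order. Which of the pair has come further? C4-C3 is further along than C1-C6 at the transition state of the substituted carbon to carbonyl carbon path. And where on the path does this saddle point stand? The transition state of the substituted carbon to carbonyl carbon path is early.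

Now the same walk on the unsubstituted carbon to carbonyl carbon path. For the bond at the carbonyl carbon, C4-C6 has covered 68% of the way to its product bond order at the transition state of the unsubstituted carbon to carbonyl carbon path. For the other new bond, C1-C3 has covered 18% of the way to its product bond order. Which of this pair has come further? At the transition state of the unsubstituted carbon to carbonyl carbon path, C4-C6 is further along than C1-C3. And the position of this saddle point? The transition state of the unsubstituted carbon to carbonyl carbon path is central.

Both paths start from the same two molecules. We now need energies, and the level is ωB97M-V/def2-TZVP//B3LYP-D3(BJ)/def2-SVP in the gas phase, the energies are given in electronic energy and a barrier is counted from the separated molecules, unless something else is named. In the calculation, from the unsubstituted carbon to carbonyl carbon path to the substituted carbon to carbonyl carbon path the barrier in electronic energy above the separated molecules at ωB97M-V/def2-TZVP//B3LYP-D3(BJ)/def2-SVP in the gas phase goes up by 4.4 kcal/mol, from 21.9 kcal/mol to 26.3 kcal/mol. The unsubstituted carbon to carbonyl carbon path is favoured over the substituted carbon to carbonyl carbon path, of the paths computed. The two products differ as well, and the reaction energy in electronic energy between the separate, relaxed molecules of the two sides at ωB97M-V/def2-TZVP//B3LYP-D3(BJ)/def2-SVP in the gas phase on the substituted carbon to carbonyl carbon path, -53.5 kcal/mol, is higher than that on the unsubstituted carbon to carbonyl carbon path, -61.7 kcal/mol. With the geometries comes a second pair of barriers, and the barrier in electronic energy above the separated molecules at B3LYP-D3(BJ)/def2-SVP in the gas phase on the unsubstituted carbon to carbonyl carbon path, 14.6 kcal/mol, is lower than that on the substituted carbon to carbonyl carbon path, 19.1 kcal/mol.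

What sets the two transition states apart? We go through the charges carbon by carbon, starting on the alkyne side. The substituted carbon to carbonyl carbon path shows a charge of 0.21 e on C3 at the transition state of the substituted carbon to carbonyl carbon path and a charge of -0.20 e on C6. The unsubstituted carbon to carbonyl carbon path shows a charge of 0.26 e on C3 at the transition state of the unsubstituted carbon to carbonyl carbon path and a charge of -0.22 e on C6. At the carbonyl carbon, the charge on C4 at the transition state of the unsubstituted carbon to carbonyl carbon path, 0.29 e, and that at the transition state of the substituted carbon to carbonyl carbon path, 0.28 e, are about the same. At C1, which carries the two ethyl groups, the charge on C1 at the transition state of the substituted carbon to carbonyl carbon path, -0.08 e, is more positive than that at the transition state of the unsubstituted carbon to carbonyl carbon path, -0.13 e.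

Does the charge on C1 at the transition state go along with the barrier here?

In this pair the lower barrier in electronic energy above the separated molecules at ωB97M-V/def2-TZVP//B3LYP-D3(BJ)/def2-SVP in the gas phase goes with the more negative charge on C1 at the transition state.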